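The bonds to make and to break in `[BH3-:5][NH3+:3].COCC[CH:4]=[O:6]>>[BH2:5][NH2:3].COCC[CH2:4][OH:6]` are these: H3-O6 and H5-C4 form, H3-N3 and B5-H5 break. As drawn, from left to right, this step is a transfer of two hydrogens from an amine borane to a carbonyl group.

Take the left side the way a chemist takes any pair of reagents, one molecule at a time. The amine borane is `[BH3-:5][NH3+:3]`, the parent compound of its kind, with boron B5 and nitrogen N3 joined directly. It is drawn with a formal negative charge on B5 and a formal positive charge on N3. B5 carries three hydrogens, and H5 is one of them. N3 also carries three hydrogens, and H3 is one of those. Neither atom carries a carbon group: hydrogen is all that sits on B5 and N3, apart from the link between them.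

The partner is `COCC[CH:4]=[O:6]`, an aldehyde. Its carbonyl carbon is C4 and its carbonyl oxygen is O6. C4 bears one hydrogen and a carbon chain. Walking along that chain from C4, there are two methylene groups and then a methoxy group, an ether oxygen with a methyl group on it. The atom next to C4 in the chain is a plain methylene carbon, and the ether oxygen is attached to the second methylene carbon. O6 bears nothing but its double bond to C4. The chain atoms carry no labels, and none of the bonds in the chain change.

Now the right side. `COCC[CH2:4][OH:6]` is the alcohol: C4-O6 drops to a single bond, C4 holds the former H5 beside its original hydrogen and the chain, and O6 holds the former H3 as a hydroxyl group. The methoxy end stands as it was. `[BH2:5][NH2:3]` is what remains of the amine borane: B5 with two hydrogens, N3 with two hydrogens, the two atoms still joined, and the formal charges gone as drawn.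

Read across, each hydrogen goes to one end of the carbonyl group: H5 passes from B5 to C4, and H3 passes from N3 to O6. The hydrogen from boron ends on carbon, the hydrogen from nitrogen on oxygen. Both transfers belong to the same step.

Energies are electronic, at B3LYP-D3(BJ)/def2-SVP in the gas phase, counted from the complex of the two partners; how far a bond has come means the share made of its change in Wiberg bond order between the path's two ends. 11.7 kcal/mol is the barrier, -13.5 kcal/mol the reaction energy. The saddle point in numbers: H3-O6 1.32 Å (bond order 0.32), H5-C4 1.42 Å (bond order 0.40), H3-N3 1.17 Å (bond order 0.57) and B5-H5 1.36 Å (bond order 0.54). At the saddle point the four forming and breaking bonds have come 38% of their way on the mean; its class, 97 steps computed alike, has a median of 38%, with eight of ten from 35% to 41%: this step lies inside that span. These steps split at their median reaction energy, -15.3 kcal/mol: the more downhill half has its saddle points at a median of 38%, the other half at 39%: within a point of each other: in this class the two halves do not part; this step is of the less downhill half. Three classes, computed alike and ordered by their median reaction energies, each with that median and, behind it, the median of how far the bonds have come at its saddle points: 273 steps of the kind a 1,3-dipolar cycloaddition of a nitrile imine to an alkene: -56.0 kcal/mol, 23%; this step's own class, 97 steps: -15.3 kcal/mol, 38%; 49 steps of the kind a loss of carbon monoxide from a pyrrole-2,3-dione to an imidoylketene: +39.7 kcal/mol, 75%. Within 3 points of the median of this step's class: there lie eight of ten or more of its steps, and so much a next step of the class has to allow for. At the more reliable ωB97M-V/def2-TZVP the median reaction energy for the loss of carbon monoxide from a pyrrole-2,3-dione to an imidoylketene would be about +31 kcal/mol in place of +39.7 kcal/mol.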